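The bonds to make and break are named by the labels of `C1CO[B:1]([O:7][CH:4]=[CH2:6])O1.C[CH:2]=[O:8]>>C[C@H:2]([CH2:6][CH:4]=[O:7])[O:8][B:1]1OCCO1`: C6-C2 and B1-O8 are new on the product side, and O7-B1 is gone. As drawn, from left to right, this step is an aldol addition of a boron enolate to an aldehyde over a ring of six in which boron passes from the enolate's oxygen to the aldehyde's. On the left stands the enolate `[CH2:6]=[CH:4][O:7][B:1]1OCCO1`, in which B1 is a member of a five-membered ring with two oxygens and an ethylene bridge, and carries O7 as its third oxygen. O7 is bonded to C4, a carbon with one hydrogen, and C4 is double-bonded to C6, a methylene end. Beside it stands the aldehyde `C[CH:2]=[O:8]`, acetaldehyde: C2 bears a methyl group and one hydrogen and is double-bonded to O8. On the right stands one molecule, `C[C@H:2]([CH2:6][CH:4]=[O:7])[O:8][B:1]1OCCO1`. C4-O7 rises to a double bond, and C4, with its hydrogen, is now an aldehyde carbon. C6-C4 drops to a single bond, and C6 is a methylene group between C4 and C2. O8-C2 drops to a single bond. C2 now carries four different groups, namely methyl, hydrogen, O8 and C6, and is drawn with one configuration. O8 is an oxygen between C2 and B1, and B1 carries O8 as its third oxygen. Both levels are run on one set of geometries, from B3LYP-D3(BJ)/def2-SVP; a reaction energy is the difference between the separate, relaxed molecules of the two sides; the comparison is of electronic energies in the gas phase. This step's reaction energy reads -27.9 kcal/mol at B3LYP-D3(BJ)/def2-SVP and -22.2 kcal/mol at B3LYP-D3(BJ)/def2-TZVP: the reaction energy shifts by +5.7 kcal/mol. In this class, with 54 steps counted, the shift has its median at +4.9 kcal/mol; +3.9 kcal/mol to +5.6 kcal/mol holds eight of ten; this step, one of those counted, lies over that span. On a further step of the class, the estimate of the reaction energy at B3LYP-D3(BJ)/def2-TZVP is the value at B3LYP-D3(BJ)/def2-SVP plus 4.9 kcal/mol, give or take 1.0 kcal/mol, that span's farthest reach from its median; it is the shift's spread that the margin measures: how near either level comes to the true value is another matter. Applied to this step, the rule turns -27.9 kcal/mol into -23.0 kcal/mol (plus 4.9 kcal/mol); the value computed at B3LYP-D3(BJ)/def2-TZVP is -22.2 kcal/mol, 0.8 kcal/mol away, inside the margin; a step beyond the span's end nearer the median can still lie inside the margin, which is the span's longer side.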